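Which bonds have to be made and broken when the beta-lactam in `C[C:4]1(C)[CH2:9][C:6](=O)[N:3]1c1ccc(C#N)cc1>>C[C:4](C)=[CH2:9].N#Cc1ccc([N:3]=[C:6]=O)cc1` comes apart, and what barrier does that step face?

The step drawn here, read from left to right, is a [2+2] cycloreversion of a beta-lactam to an alkene and an isocyanate.

Start with the bonds that break: C9-C6 and C4-N3, two ring bonds that share no atom. The reactant holds a four-membered ring made of N3, C4, C9 and C6, an amide inside a ring. C6 is the carbonyl carbon, double-bonded to its oxygen and bonded to N3 on one side and to C9 on the other. N3 is the ring nitrogen; besides C6 and C4 it bears a benzene ring, and that benzene ring carries a cyano group para to N3. C4 is a quaternary carbon with two methyl groups, and it is bonded to N3 and C9. C9 is a methylene group with two hydrogens, bonded to C4 and C6.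

The ring offers two pairs of neighbours: C4 with C9, and N3 with C6. Breaking C9-C6 and C4-N3 leaves each pair in a molecule of its own, and those are the two products. C9-C4 rises to a double bond, which gives an alkene with two methyl groups on C4 and two hydrogens on C9. N3-C6 rises to a double bond, which gives an isocyanate in which C6 bears two double bonds, one to N3 and one to oxygen, and N3 bears the cyano-substituted benzene ring.

B3LYP-D3(BJ)/def2-SVP for energies, geometries and harmonic frequencies alike, an ideal gas at 298.15 K and 1 atm; in this class one molecule passes through the saddle point, and barriers count from the reactant at its lowest located minimum. From electronic to Gibbs free energy a barrier adds three changes: zero-point energy, thermal enthalpy, and entropy times minus the temperature. This step shows 46.7 kcal/mol as electronic barrier and 41.1 kcal/mol in free energy, hence a correction of -5.6 kcal/mol. With 46 of the class's steps counted the median correction is -3.9 kcal/mol; four in five range from -4.8 kcal/mol to -2.3 kcal/mol; the step told here lies under that range. Take 3.9 kcal/mol off a further step's electronic barrier to estimate its barrier in free energy; of the class's counted steps at least four in five lay within the margin, 1.6 kcal/mol. Here: 46.7 kcal/mol less 3.9 kcal/mol leaves 42.8 kcal/mol, against 41.1 kcal/mol computed: 1.7 kcal/mol apart, outside the margin.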